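In `C[CH2:7][CH2:2][N:5](O)[N:9]=[O:4]>>O[N:5]=[CH2:2].C[CH2:7][N:9]=[O:4]`, N5 carries three groups as drawn: a hydroxyl group, a nitroso group made of N9 double-bonded to O4, and a propyl chain attached through its methylene carbon C2. Next along that chain stands C7, a second methylene carbon, which bears the terminal methyl group. A class here gathers steps in which the same bonds change; in this step a carbon-nitrogen bond forms, a carbon-carbon bond breaks, a nitrogen-nitrogen bond breaks and a carbon-nitrogen single bond becomes a double bond; its fellow members are steps that start from one molecule, from a public data set, recomputed here. The sorting looks at the changing bonds and at which of them share an atom, at nothing beyond in the molecule; the members hold up to 9 non-hydrogen atoms. The reactant is one open-chain molecule with no ring, N9 bears no hydrogen, and C2 and C7 bear two hydrogens each. Here the carbon-nitrogen bond that forms is C7-N9, joining the second methylene carbon of the chain to the nitroso nitrogen. The carbon-carbon bond that breaks is C2-C7, inside the propyl chain, and the nitrogen-nitrogen bond that breaks is N5-N9, the link between the hydroxyl-bearing nitrogen and the nitroso group. C2-N5 rises to a double bond. At the saddle point, four of the five labelled atoms form a ring and the other lies outside it. Two molecules result: the oxime of formaldehyde, where C2 is now a methylene end on a double bond to N5, and nitrosoethane, where C7 now bears N9. Both barriers count from the minimum at the reactant end of the path, at B3LYP-D3(BJ)/def2-SVP in the gas phase, with geometries and harmonic frequencies of that level; in this class one molecule passes through the saddle point. Zero-point energy is what a molecule's vibrations keep at absolute zero; a barrier takes in its change from starting point to saddle point. This step's barrier: 72.2 kcal/mol in electronic energy, 69.0 kcal/mol with zero-point energy; the correction is -3.2 kcal/mol. The class is counted over 55 steps: their median correction is -3.0 kcal/mol, and four in five of them fall between -3.9 kcal/mol and -1.9 kcal/mol; the step told here lies inside that range. An estimate for a further step of the class: its electronic barrier with 3.0 kcal/mol taken off, give or take 1.1 kcal/mol; at least four counted steps in five bear that out. On this step the rule predicts 69.2 kcal/mol, the calculation finds 69.0 kcal/mol, 0.2 kcal/mol away, inside the margin.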